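`Fc1cccc([N:6]=[N+:7]=[N-:5])c1.N#C[C:4](C#N)=[CH2:1]`

Notes on this step. Bonds to make: N6-C4 and N5-C1. Bonds to break outright: none as drawn. C4-C1 drops to a single bond, and N6-N7 drops to a single bond. The reaction as drawn, with labels on the reacting atoms: `Fc1cccc([N:6]=[N+:7]=[N-:5])c1.N#C[C:4](C#N)=[CH2:1]>>N#C[C:4]1(C#N)[N:6](c2cccc(F)c2)[N:7]=[N:5][CH2:1]1`.

As drawn, from left to right, this step is a 1,3-dipolar cycloaddition of an azide to an alkene.

Reading the left side. The azide is `Fc1cccc([N:6]=[N+:7]=[N-:5])c1`: N6 carries the aryl ring, a benzene ring with fluorine meta to the azide; N7 is the central nitrogen with the formal plus charge; N5 is the terminal nitrogen with the formal minus charge. The alkene is `N#C[C:4](C#N)=[CH2:1]`: C4 carries both cyano groups, and C1 is the methylene end.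

Reading the right side. In `N#C[C:4]1(C#N)[N:6](c2cccc(F)c2)[N:7]=[N:5][CH2:1]1` the new ring has five members, running C4, N6, N7, N5, C1 and back to C4. N6 keeps the aryl ring, C4 keeps both cyano groups, and N7 and N5 are joined by a double bond as drawn. So the terminal nitrogen N5 ends up on the methylene end C1, and the aryl-bearing N6 ends up on the carbon with the two cyano groups, C4. Two new bonds in one ring means two distances to follow along the path.

Ground rules for these notes: energies are given in electronic energy at B3LYP-D3(BJ)/def2-SVP in the gas phase and a barrier is counted from the complex of the two partners, unless something else is named. Also, by bond order is meant the Wiberg bond order in the IAO basis.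

Look at the pairs N5 and C1, and N6 and C4. 26% into the stretch of the path in which the bonds change, the electronic energy at B3LYP-D3(BJ)/def2-SVP in the gas phase stands at 14.3 kcal/mol above the complex of the two partners; N6-C4 is 2.45 Å long (bond order 0.11), N5-C1 is 2.13 Å long (0.25).

Where does the transition state lie? The transition state lies at 42% of the stretch of the path in which the bonds change. The computed climb to that saddle point is an 18.0 kcal/mol barrier at B3LYP-D3(BJ)/def2-SVP in the gas phase, in electronic energy, above the complex of the two partners. Beside it stands a 23.1 kcal/mol barrier at ωB97M-V/def2-TZVP//B3LYP-D3(BJ)/def2-SVP in the gas phase, in electronic energy, above the complex of the two partners.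

Which of the two new bonds has come further at the transition state? At the transition state, N5-C1 is further along than N6-C4. And how far have N6-C4 and N5-C1 come on average at that point? At the transition state the two forming bonds stand, on average, at 38% of their change in bond order; under 40% counts as early and over 60% as late, so it is early; the per cent of the stretch measures something else, the place on the way.

Do N6-C4 and N5-C1 change together, or one after the other? Along the path N6-C4 lags behind N5-C1. N5-C1 is half changed at 42% of the stretch of the path in which the bonds change, and N6-C4 is half changed at 69% of that stretch. As for the overall shape, along the path the bonds change in one stage.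

Back to the two pairs N6 and C4, and N5 and C1. 99% into the stretch of the path in which the bonds change, the electronic energy at B3LYP-D3(BJ)/def2-SVP in the gas phase stands at 2.1 kcal/mol below the complex of the two partners; N6-C4 is 1.59 Å long (bond order 0.85), N5-C1 is 1.48 Å long (0.99). From the point at 99% of that stretch the energy has 7.4 kcal/mol yet to fall to the minimum at the product end of the path. The calculation gives a -9.5 kcal/mol reaction energy at B3LYP-D3(BJ)/def2-SVP in the gas phase, in electronic energy, between the minima at the two ends of the path.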